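Stand with me at the reactant end of the path, where you have the molecule exactly as drawn. Here is the whole step, with the reacting atoms labelled: `C/[CH:2]=[CH:1]/[CH2:4][SiH3:3]>>C[C@H:2]([CH:1]=[CH2:4])[SiH3:3]`. What do you see on the left? A chain of four carbons. The methyl group is on C2, C2 is doubly bonded to C1, C1 is singly bonded to C4, and C4 is a methylene carbon that carries the silyl group, Si3. And on the right? Si3 is now bonded to C2, C2 still carries the methyl group and is singly bonded to C1, and C4 has become a methylene end doubly bonded to C1. Look closely at C2 in that right-hand structure: it carries a hydrogen, the methyl group, Si3 and C1, four different substituents, and the drawing fixes its configuration. Count along the chain from C4 through C1 to C2 and you have three carbons, with Si3 on one end of that stretch in the left structure and on the other end in the right one.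

The step drawn here, read from left to right, is a 1,3-silyl shift of an allylsilane.

Which bonds have to change? Si3-C2 forms and Si3-C4 breaks. C4-C1 rises to a double bond and C1-C2 drops to a single bond. What stays untouched? The methyl group, drawn alike on both sides. Keep those labels in mind, because you will need them along the path.

Now you need two conventions for the numbers. What follows is electronic energy at B3LYP-D3(BJ)/def2-SVP in the gas phase wherever nothing else is named, with each barrier counted from the minimum at the reactant end of the path. Also, by bond order is meant the Wiberg bond order in the IAO basis.

Keep your eye on Si3, C2 and C4. 26% into the stretch of the path in which the bonds change, the electronic energy at B3LYP-D3(BJ)/def2-SVP in the gas phase stands at 39.2 kcal/mol above the minimum at the reactant end of the path; Si3-C2 is 2.52 Å long (bond order 0.08), Si3-C4 is 2.08 Å long (0.65). Where does the transition state lie? The transition state comes at 51% of the stretch of the path in which the bonds change. What do Si3-C2 and Si3-C4 look like there? 51% into the stretch of the path in which the bonds change, the electronic energy at B3LYP-D3(BJ)/def2-SVP in the gas phase stands at 51.0 kcal/mol above the minimum at the reactant end of the path; Si3-C2 is 2.30 Å long (bond order 0.27), Si3-C4 is 2.32 Å long (0.26). Judged by how far the bond changes have come, the transition state is central. The path runs in one stage.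

How high is the barrier? The calculation finds a 51.0 kcal/mol barrier in electronic energy above the minimum at the reactant end of the path at B3LYP-D3(BJ)/def2-SVP in the gas phase. Beside it stands a 48.8 kcal/mol barrier in electronic energy above the minimum at the reactant end of the path at ωB97M-V/def2-TZVP//B3LYP-D3(BJ)/def2-SVP in the gas phase.

Now go on along the path and stay with Si3, C2 and C4. 100% into the stretch of the path in which the bonds change, the electronic energy at B3LYP-D3(BJ)/def2-SVP in the gas phase stands at 19.2 kcal/mol above the minimum at the reactant end of the path; Si3-C2 is 1.94 Å long (bond order 0.82), Si3-C4 is 2.79 Å long (0.05). Note that the point at 100% of that stretch is not the path's end: its energy stands 15.4 kcal/mol above the minimum at the product end of the path. For the whole step the calculation gives a reaction energy in electronic energy between the minima at the two ends of the path at B3LYP-D3(BJ)/def2-SVP in the gas phase that comes to 3.8 kcal/mol.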